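The question is which bonds change when `CC[CH:6]=[C:8]=O` adds to `[O:7]=[CH:4]c1cc(F)cc(F)c1` to give `CC[C@@H]1C(=O)O[C@@H]1c1cc(F)cc(F)c1`, how high the barrier is, and where along the path the transition state lies.

In the first partner, C6 carries an ethyl group and one hydrogen and is double-bonded to C8. C8 also carries a doubly bonded oxygen, so it sits between two double bonds. In the second partner, C4 carries one hydrogen and a phenyl ring with fluorines on both meta positions, and it is double-bonded to O7. The product contains a four-membered ring of three carbons and one oxygen. There the ethyl group stays on C6, the aryl ring stays on C4, and the exocyclic oxygen stays on C8. Two bonds form, C6-C4 and C8-O7. C6-C8 drops to a single bond, and C4-O7 drops to a single bond. Bond orders are Wiberg bond orders in the IAO basis.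

The forecaster reasoned that O7 would be the best nucleophilic site of the pair and that C8 would be electron-poor. It expected O7 to reach for C8 while C4 would approach C6 more slowly, so C8-O7 should change before C6-C4. The forecaster pictured both changes on one continuous descent, with a single transition state and no separate intermediate. The forecaster judged that the transition state would sit midway in overall progress, because the first bond would be largely made while the second would barely have begun. The forecaster reasoned that neutral partners with no catalyst would have to distort considerably, and that this distortion would fix the height of the barrier.

Now the path, from the reactant end to the product end. Barriers are counted from the complex of the two partners; unless something else is named they are given in electronic energy, in the gas phase, at B3LYP-D3(BJ)/def2-SVP. The two distances to read along the way are C6-C4 and C8-O7, each with its bond order. 25% into the stretch of the path in which the bonds change, the electronic energy at B3LYP-D3(BJ)/def2-SVP in the gas phase stands at 24.1 kcal/mol above the complex of the two partners; C6-C4 is 2.44 Å long (bond order 0.20), C8-O7 is 1.83 Å long (0.36).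

Where does the transition state lie? The transition state comes at 29% of the stretch of the path in which the bonds change. The blind forecast that the transition state would be central does not hold: judged by how far the bond changes have come, the transition state is early.

How high is the saddle point? The calculation finds a barrier in electronic energy above the complex of the two partners at B3LYP-D3(BJ)/def2-SVP in the gas phase that comes to 24.7 kcal/mol. Beside it stands a barrier in electronic energy above the complex of the two partners at ωB97M-V/def2-TZVP//B3LYP-D3(BJ)/def2-SVP in the gas phase that comes to 28.1 kcal/mol. The blind forecast of 32.0 kcal/mol for the barrier in electronic energy above the complex of the two partners at B3LYP-D3(BJ)/def2-SVP in the gas phase was 7.3 kcal/mol too high.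

Beyond the saddle point, the same two distances are the ones to read on the product side. 76% into the stretch of the path in which the bonds change, the electronic energy at B3LYP-D3(BJ)/def2-SVP in the gas phase stands at 4.7 kcal/mol above the complex of the two partners; C6-C4 is 1.78 Å long (bond order 0.83), C8-O7 is 1.40 Å long (0.93).

What is the overall shape of the path? The blind forecast that the path would run in one stage holds: the path has a single stage. For the sequence of the two new bonds, the forecast that C8-O7 would change before C6-C4 along the path has the numbers leaning its way: they put C8-O7 ahead, though not by enough on every measure for a firm call.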